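I start with the drawing: `COC(=O)[C:3]1=[C:6](F)[CH2:7][O:5][C:2](=O)[CH2:8]1>>COC(=O)[C:3]([C:6](F)=[CH2:7])=[CH2:8].O=[C:2]=[O:5]`. The ester group sits on C3. A fluorine sits on C6. C3-C6 is the ring double bond, so both groups stand on its two ends. C7 is a methylene joined to O5. C8 is a methylene joined to C3 and to C2, the carbonyl carbon. The ring has six atoms.

Now the changes. Two bonds must break: C8-C2 and C7-O5. C8-C3 rises to a double bond. C6-C7 rises to a double bond. O5-C2 rises to a double bond. C3-C6 drops to a single bond. C2 and O5 leave with the carbonyl oxygen as carbon dioxide. C8, C3, C6 and C7 stay behind as the diene, still carrying the ester group and the fluorine. The step drawn here, read from left to right, is a retro-hetero-Diels-Alder loss of carbon dioxide from a 3,6-dihydro-2-pyranone to a diene.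

I fix the geometry next. The saddle point and the minima on both sides were optimised at B3LYP-D3(BJ)/def2-SVP in gas phase. Every other level here is a single point on those geometries.

So what is open? How high is the barrier at each level? How far does the number differ from one level to the next? What does the reaction energy come to at each?

Barriers are counted from the reactant at its lowest located minimum; unless something else is named they are given in electronic energy, in the gas phase, at B3LYP-D3(BJ)/def2-SVP.

I take the shifts one at a time, and the dispersion term comes up front. At B3LYP-D3(BJ)/def2-SVP, in electronic energy, the D3(BJ) dispersion term moves the barrier, counted from the reactant at its lowest located minimum, by 0.9 kcal/mol, which counts as about the same. Next the basis set alone changes. Going from B3LYP-D3(BJ)/def2-SVP to B3LYP-D3(BJ)/6-31G(d)//B3LYP-D3(BJ)/def2-SVP, in electronic energy in the gas phase, lowers the barrier, counted from the reactant at its lowest located minimum, by 1.3 kcal/mol. Now the other level on that basis set. Going from B3LYP-D3(BJ)/def2-SVP to M06-2X/6-31G(d)//B3LYP-D3(BJ)/def2-SVP, in electronic energy in the gas phase, raises the barrier, counted from the reactant at its lowest located minimum, by 9.4 kcal/mol. Two levels remain. Going from B3LYP-D3(BJ)/def2-SVP to PBE0-D3(BJ)/def2-TZVP//B3LYP-D3(BJ)/def2-SVP, in electronic energy in the gas phase, raises the barrier, counted from the reactant at its lowest located minimum, by 3.1 kcal/mol. And the last one. Going from B3LYP-D3(BJ)/def2-SVP to ωB97X-D/def2-SVP//B3LYP-D3(BJ)/def2-SVP, in electronic energy in the gas phase, raises the barrier, counted from the reactant at its lowest located minimum, by 8.4 kcal/mol.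

Now the barriers themselves, in the same order, with the geometry's own level in front. With the saddle point and the minima on both sides kept as optimised at B3LYP-D3(BJ)/def2-SVP, the barrier in electronic energy above the reactant at its lowest located minimum in the gas phase comes to 46.6 kcal/mol at B3LYP-D3(BJ)/def2-SVP, 47.5 kcal/mol at B3LYP/def2-SVP, 45.4 kcal/mol at B3LYP-D3(BJ)/6-31G(d), 56.0 kcal/mol at M06-2X/6-31G(d), 49.8 kcal/mol at PBE0-D3(BJ)/def2-TZVP and 55.0 kcal/mol at ωB97X-D/def2-SVP.

I turn to the two ends of the step: the ring on one side, the diene and carbon dioxide on the other. I start with a reaction energy in electronic energy between the separate, relaxed molecules of the two sides at B3LYP-D3(BJ)/def2-SVP in the gas phase that comes to 0.3 kcal/mol. Next I write down a reaction energy in electronic energy between the separate, relaxed molecules of the two sides at B3LYP/def2-SVP//B3LYP-D3(BJ)/def2-SVP in the gas phase that comes to -3.6 kcal/mol. Then comes a reaction energy in electronic energy between the separate, relaxed molecules of the two sides at B3LYP-D3(BJ)/6-31G(d)//B3LYP-D3(BJ)/def2-SVP in the gas phase that comes to 1.5 kcal/mol. I add a reaction energy in electronic energy between the separate, relaxed molecules of the two sides at M06-2X/6-31G(d)//B3LYP-D3(BJ)/def2-SVP in the gas phase that comes to 5.3 kcal/mol. The calculation also has a reaction energy in electronic energy between the separate, relaxed molecules of the two sides at PBE0-D3(BJ)/def2-TZVP//B3LYP-D3(BJ)/def2-SVP in the gas phase that comes to 3.3 kcal/mol. I close with a reaction energy in electronic energy between the separate, relaxed molecules of the two sides at ωB97X-D/def2-SVP//B3LYP-D3(BJ)/def2-SVP in the gas phase that comes to 4.3 kcal/mol. Outside that comparison, ωB97M-V/def2-TZVP, which benchmarks usually find more accurate, gives this step a barrier of 52.9 kcal/mol and a reaction energy of -0.3 kcal/mol on the same geometries. In electronic energy the step then lies too near zero to be called uphill or downhill.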